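Which bonds have to be made and broken, named by their atom labels, in `C[C:6](=O)[O:8]/[CH:1]=[C:9](/c1ccncc1)[C:2](C)=[O:4]>>C[C:6](=O)[O:4]/[C:2](C)=[C:9](/c1ccncc1)[CH:1]=[O:8]`?

The step drawn here, read from left to right, is a 1,5-shift of an acyl group between the two oxygens of an enol ester of a 1,3-dicarbonyl compound.

O4-C6 forms and O8-C6 breaks. C6 is the carbonyl carbon of the acetyl group, and it bears O8 on the left of the arrow and O4 on the right. Its methyl group and its own carbonyl oxygen are drawn the same on both sides.

What connects the two oxygens in the reactant? O8 is the ester oxygen, joined to C6 and to C1. C1 bears one hydrogen and a double bond to C9. C9 bears the pyridine ring, attached through the ring carbon opposite the ring nitrogen, and a single bond to C2. C2 bears a methyl group and a double bond to O4, which makes it a ketone carbon. The atoms O8, C1, C9, C2 and O4 thus make a chain of five atoms, with the acetyl group on O8 at one end and the ketone oxygen O4 at the other.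

Which other bonds change along this chain? C2-C9 rises to a double bond, and C1-O8 rises to a double bond. O4-C2 drops to a single bond, and C9-C1 drops to a single bond.

What is new in the product? It is again an enol ester, now with the acetyl group on O4, and C2 bears that oxygen, its methyl group and the double bond to C9. C1 keeps its hydrogen and is now the carbon of an aldehyde group.

What stays out of the change? The bonds of the pyridine ring are drawn the same on both sides, and neither side carries a formal charge.

Both barriers count from the reactant at its lowest located minimum, at B3LYP-D3(BJ)/def2-SVP in the gas phase, with geometries and harmonic frequencies of that level; in this class one molecule passes through the saddle point. The energy that vibrations keep at absolute zero, the zero-point energy, differs between starting point and saddle point: that difference is added. A correction of -0.6 kcal/mol leads from 15.6 kcal/mol in electronic energy to 15.0 kcal/mol with zero-point energy. Four in five of 213 counted reactions of the class show a correction from -0.9 kcal/mol to -0.3 kcal/mol, median -0.5 kcal/mol. Taking 0.5 kcal/mol off the electronic barrier of each of these reactions gave the one with zero-point energy to within 0.4 kcal/mol in at least four cases in five: the margin to keep. Here: 15.1 kcal/mol with the median correction, 15.0 kcal/mol by the calculation: 0.1 kcal/mol apart, inside the margin.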